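`[CH:1]#[N+:8][O-:4].CSC1=CC(=O)[CH:3]=[CH:5]C1=O`

Start with the ring of five reacting atoms: C1, N8, O4, C3 and C5. Keep that ring in view, everyone, for all that we do today. Here is the reaction as drawn, and I want you to read it slowly: `[CH:1]#[N+:8][O-:4].CSC1=CC(=O)[CH:3]=[CH:5]C1=O>>CSC1=CC(=O)[C@H:3]2[O:4][N:8]=[CH:1][C@H:5]2C1=O`. The step drawn here, read from left to right, is a 1,3-dipolar cycloaddition of a nitrile oxide to an alkene.

Take the left side apart. The small partner is `[CH:1]#[N+:8][O-:4]`. You see three heavy atoms in a chain: C1 carries one hydrogen and is triply bonded to N8, N8 carries the positive formal charge, and O4, bonded to N8, carries the negative one. The other partner is `CSC1=CC(=O)[CH:3]=[CH:5]C1=O`. Its six-membered ring holds two carbonyl groups and two carbon-carbon double bonds. One of these double bonds bears the methylsulfanyl group. The other is C5-C3, between two ring carbons that each carry one hydrogen, and each of the two is bonded to a carbonyl carbon.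

Now the right side, `CSC1=CC(=O)[C@H:3]2[O:4][N:8]=[CH:1][C@H:5]2C1=O`. Follow the ring round: C1 to N8, N8 to O4, O4 to C3, C3 to C5, C5 back to C1. You have a five-membered ring, fused to the six-membered one along C5-C3. Two bonds form, C1-C5 and O4-C3. C5-C3 drops to a single bond. C1-N8 is drawn triple on the left and double on the right.

Now we walk along the path, and for that you need our conventions. Unless something else is named, barriers are counted from the complex of the two partners and given in electronic energy, in the gas phase, at B3LYP-D3(BJ)/def2-SVP. Bond orders are Wiberg bond orders in the IAO basis.

Look at the pairs C1 and C5, O4 and C3. 4% of the way along the stretch of the path in which the bonds change, the electronic energy at B3LYP-D3(BJ)/def2-SVP in the gas phase lies 7.0 kcal/mol above the complex of the two partners; C1-C5 measures 2.58 Å (bond order 0.06), O4-C3 measures 2.56 Å (0.06).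

Where does the transition state lie? The transition state is reached at 35% of the stretch of the path in which the bonds change. How high is it? The climb comes out as a barrier of 13.9 kcal/mol at B3LYP-D3(BJ)/def2-SVP in the gas phase, in electronic energy, above the complex of the two partners. Beside it stands a barrier of 16.5 kcal/mol at ωB97M-V/def2-TZVP//B3LYP-D3(BJ)/def2-SVP in the gas phase, in electronic energy, above the complex of the two partners.

Is the transition state early or late? Early or late is judged here by the bond orders: on average the two forming bonds have come 29% of their way at the transition state (early under 40%, late over 60%), which makes it early; the place on the way, in per cent of the stretch, is a second measure. The path has a single stage.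

Where do C1-C5 and O4-C3 stand towards the close of the stretch? 99% of the way along the stretch of the path in which the bonds change, the electronic energy at B3LYP-D3(BJ)/def2-SVP in the gas phase lies 22.5 kcal/mol below the complex of the two partners; C1-C5 measures 1.53 Å (bond order 0.95), O4-C3 measures 1.61 Å (0.82). The path goes on beyond the point at 99% of that stretch: the energy there is still 4.2 kcal/mol above the minimum at the product end of the path. Over the whole step, the calculation gives a reaction energy of -26.7 kcal/mol at B3LYP-D3(BJ)/def2-SVP in the gas phase, in electronic energy, between the minima at the two ends of the path. This step's reaction energy is better taken from ωB97M-V/def2-TZVP, which on the same geometries gives -35.5 kcal/mol.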